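Student: In `COC(=O)[C@]1(CO)C[C@H:7]2[CH:9]=[CH:5][C@@H:4]1[C:6](=O)[O:2]2>>O=[C:6]=[O:2].COC(=O)[C@]1(CO)C[CH:7]=[CH:9][CH:5]=[CH:4]1`, which bonds have to be made and broken, and what does each reacting atom carry?

Tutor: Two bonds have to break, C4-C6 and C7-O2, and both tie one bridge to the rest of the molecule. As drawn, from left to right, this step is a retro-Diels-Alder loss of carbon dioxide from the bicyclic adduct of a 2-pyrone and an alkene.

Start with the reactant as drawn. C4 and C7 are its two bridgeheads, and three bridges of two atoms each run between them. One bridge is the lactone, made of O2 and C6, with C6 carrying the carbonyl oxygen. Another is the alkene, C5 and C9, joined by a double bond. The third is a methylene group and a quaternary carbon. The methylene group is bonded to C7, and the quaternary carbon is bonded to C4 and carries a methyl ester and a hydroxymethyl group. Each bridgehead also bears one hydrogen.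

No bond forms between atoms that start apart; the new double bonds lie along bonds already drawn. C6 and O2 become carbon dioxide, in which O2-C6 rises to a double bond. The remaining atoms make a six-membered carbocycle, a cyclohexadiene: C4-C5 rises to a double bond, C9-C7 rises to a double bond, and C5-C9 drops to a single bond. C4 now bears its hydrogen, C5 and the quaternary carbon, and C7 bears its hydrogen, C9 and the methylene group.

B3LYP-D3(BJ)/def2-SVP, gas phase, for energies, geometries and harmonic frequencies alike; in this class one molecule passes through the saddle point, and both barriers count from the reactant at its lowest located minimum. A barrier with zero-point energy is the electronic barrier plus the change in the energy that vibrations retain at absolute zero. This step's barrier: 34.4 kcal/mol in electronic energy, 31.2 kcal/mol with zero-point energy; the correction is -3.2 kcal/mol. Among 413 steps of this class the correction runs from -2.7 kcal/mol to -2.4 kcal/mol in four cases of five, with -2.6 kcal/mol as its median; the step told here lies under that range. With only the electronic barrier of a further step in hand: take off 2.6 kcal/mol, keep 0.2 kcal/mol as margin; at least four of five counted steps lay inside. Here: 31.8 kcal/mol with the median correction, 31.2 kcal/mol by the calculation: 0.6 kcal/mol apart, outside the margin.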